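`C/[N:1]=[N+:8](\C)[N-:2]C(=O)C(F)(F)F.Br[C:4]#[CH:6]>>C[N:1]1[N:8](C)[N:2](C(=O)C(F)(F)F)[CH:6]=[C:4]1Br`

`C/[N:1]=[N+:8](\C)[N-:2]c1ccc(Br)cc1.Br[C:4]#[CH:6]>>C[N:1]1[N:8](C)[N:2](c2ccc(Br)cc2)[CH:6]=[C:4]1Br`

Read from left to right, both reactions drawn here are of one class: each is a 1,3-dipolar cycloaddition of an azimine to an alkyne.

Same in the trifluoroacetyl member and the 4-bromophenyl member: the alkyne, bromoethyne, with bromine on C4 and hydrogen on C6, and the three-nitrogen chain of the azimine. In that chain N1 carries a methyl group and is drawn double-bonded to N8; N8 carries the second methyl group and the formal plus charge; N2 is the end atom with the formal minus charge. Two bonds form, N1-C4 and N2-C6, and no bond breaks as drawn. N1-N8 drops to a single bond, and C4-C6 goes from triple to double. The bromine stays on C4 and the hydrogen on C6.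

The one change is the group on N2, an atom that gains a bond in the reaction, so the group sits directly on a reacting atom. In the trifluoroacetyl member N2 is bonded to the carbonyl carbon of a trifluoroacetyl group, whose other carbon holds three fluorines. In the 4-bromophenyl member N2 is bonded to a benzene ring with bromine para to N2. Each product is a five-membered ring of N1, N8, N2, C6 and C4, uncharged as drawn, and the group stays on N2.

Both kinds of energy are computed on one set of geometries, optimised at B3LYP-D3(BJ)/def2-SVP, with the harmonic frequencies from there; at 1.0 kcal/mol or less a gap counts as too close to call; a barrier means, for both members, the height above the separated molecules; every barrier below is computed at B3LYP-D3(BJ)/def2-SVP in the gas phase; the zero-point-corrected energy is the electronic energy plus the zero-point energy of the harmonic vibrations.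

In electronic energy the calculation gives 5.9 kcal/mol for the trifluoroacetyl member and 11.3 kcal/mol for the 4-bromophenyl member; the gap is 5.4 kcal/mol, and the lower barrier is the trifluoroacetyl member's.

In the zero-point-corrected energy, the trifluoroacetyl member has a barrier of 6.6 kcal/mol and the 4-bromophenyl member one of 11.9 kcal/mol: the trifluoroacetyl member has the lower barrier, by 5.3 kcal/mol.

The trifluoroacetyl member's barrier moves by +0.7 kcal/mol from electronic energy to the zero-point-corrected energy, the 4-bromophenyl member's by +0.6 kcal/mol; the gap, the 4-bromophenyl member's barrier less the trifluoroacetyl member's, goes from +5.4 kcal/mol to +5.3 kcal/mol: a move of 0.1 kcal/mol.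

Over 532 counted pairs, made of 359 reactions of this class, a gap moves by 0.2 kcal/mol in the median where a barrier moves by 0.9 kcal/mol (sizes alone), and by 0.3 kcal/mol or less in eight pairs of ten; among the 355 pairs with a called gap in electronic energy the order is the same in the zero-point-corrected energy for 342, the other way round for none and too close to call for 13; this pair is one of those counted.

With a further pair of the class in view, the gap in electronic energy stands for the gap in the zero-point-corrected energy, give or take 0.3 kcal/mol in eight cases of ten; the barriers themselves move at least twice as far: 0.9 kcal/mol in the median against 0.2 kcal/mol; what is counted is what the change of the kind of energy does to a pair's gap, not the error of the harmonic treatment.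

The gap of this pair moves by 0.1 kcal/mol, which lies within the 0.3 kcal/mol that covers eight cases of ten; the pair's order holds: the trifluoroacetyl member has the lower barrier in electronic energy and in the zero-point-corrected energy.

How often such an estimate holds was counted on some computed cases of the class; for further cases it may hold less often.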